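In `O=c1o[cH:7][cH:9][cH:3][cH:1]1`, C7 carries the ring oxygen and C1 stands next to the carbonyl carbon of the lactone, with C9 and C3 linking the two. In `CC(=O)O[CH:2]=[CH2:6]`, C2 carries the ester oxygen and C6 is a methylene end. The step as drawn is `O=c1o[cH:7][cH:9][cH:3][cH:1]1.CC(=O)O[CH:2]=[CH2:6]>>CC(=O)O[C@H:2]1[C@@H:1]2C(=O)O[C@@H:7]([CH:9]=[CH:3]2)[CH2:6]1`. The step drawn here, read from left to right, is a Diels-Alder reaction of a 2-pyrone with an alkene. The bonds C1-C2 and C7-C6 form. C3-C9 rises to a double bond, while C1-C3, C9-C7 and C2-C6 each drop to a single bond.

The forecaster reasoned that the lactone carbonyl would pull density out of the chain and leave C7 electrophilic. The ester oxygen on C2 should push density onto C6, which would then be the nucleophilic end. The forecaster inferred that C6 would meet C7 first and that C7-C6 would change before C1-C2. The path should run in one stage because the oxygen on C2 would stabilise a partial positive charge at C2 and, the forecaster mistakenly thought, keep the bond changes coupled, whereas such stabilisation in fact tends to loosen their coupling. The transition state should be central. The forecaster reasoned that the ring would lose some stabilisation on the way and that the alkene would be only a simple enol ester.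

Two conventions apply to the numbers from here on. Bond orders are Wiberg bond orders in the IAO basis and charges are IAO charges. Here the level is B3LYP-D3(BJ)/def2-SVP in the gas phase, energies are told in electronic energy and a barrier is measured from the complex of the two partners, save where something else is named.

Where does the transition state lie? The transition state comes at 44% of the stretch of the path in which the bonds change. The bonds to look at there are C1-C2 and C7-C6: the point at 44% of the stretch of the path in which the bonds change has an electronic energy at B3LYP-D3(BJ)/def2-SVP in the gas phase of 22.5 kcal/mol above the complex of the two partners, with 2.35 Å for C1-C2 (bond order 0.31), 2.05 Å for C7-C6 (0.47). As to position, the blind forecast that the transition state would be central holds: early or late is judged here by the bond orders: on average the two forming bonds have come 40% of their way at the transition state (early under 40%, late over 60%), which makes it central; the place on the way, in per cent of the stretch, is a second measure.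

Do C7-C6 and C1-C2 change together or one after the other? The blind forecast that C7-C6 would change before C1-C2 along the path has the numbers leaning in its favour: they put C7-C6 ahead, though not by enough on every measure for a firm call. The forecast that the path would run in one stage holds: the path has a single stage.

How high is the saddle point? The calculation gives a barrier of 25.2 kcal/mol above the complex of the two partners, in electronic energy at ωB97M-V/def2-TZVP//B3LYP-D3(BJ)/def2-SVP in the gas phase. The path's own figure is a barrier of 22.5 kcal/mol above the complex of the two partners, in electronic energy at B3LYP-D3(BJ)/def2-SVP in the gas phase. The blind forecast of 22.0 kcal/mol for the barrier in electronic energy above the complex of the two partners at B3LYP-D3(BJ)/def2-SVP in the gas phase was 0.5 kcal/mol too low, which counts as a hit.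

Look then at C1-C2 and C7-C6 once more: the point at 96% of the stretch of the path in which the bonds change has an electronic energy at B3LYP-D3(BJ)/def2-SVP in the gas phase of 9.5 kcal/mol below the complex of the two partners, with 1.79 Å for C1-C2 (bond order 0.84), 1.57 Å for C7-C6 (0.96). At 96% of that stretch the path is not yet at its end: the energy there lies 10.2 kcal/mol above the minimum at the product end of the path. The path closes with a reaction energy of -19.7 kcal/mol between the minima at the two ends of the path, in electronic energy at B3LYP-D3(BJ)/def2-SVP in the gas phase.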